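Problem. In `N[CH2:3][NH:6][CH:1]=[O:5]>>[H]/[N:6]=[CH:1]/[O:5][CH2:3]N` the aminomethyl carbon C3 is bonded to the amide nitrogen N6 in the reactant and to the oxygen O5 in the product. How high is the barrier, and which of the two bonds to C3 has changed by the greater share at the saddle point? The answer is wanted in the following convention. Bond orders (Wiberg, IAO basis) and IAO charges are ours, at B3LYP-D3(BJ)/def2-SVP on the geometries of the RGD1 data set. The saddle point and the energies are that set's own: electronic energies at B3LYP-D3/TZVP in the gas phase, each side as the set optimised it. The set assigned the saddle point to this reaction with a trained classifier, and it reports no path followed from it at a DFT level.

Solution. What has to be known about the bonds? From the drawn structures, C3-N6 breaks and C3-O5 forms. N6-C1 rises to a double bond and C1-O5 drops to a single bond. The reacting atoms C3, N6, C1 and O5 form a ring of four atoms at the transition state.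

What would one expect from the structures alone? The forecaster reasoned that a shift of a saturated carbon through such a ring should be costly. It reasoned that the amino group on C3 could support positive charge there, so that both partial bonds would be stretched and the barrier would be eased. The forecaster thought that charge separation without a medium should keep the barrier high. It judged the product to be the poorer side, so that the forming bond should be the shorter of the two.

How long are the partial bonds? The optimised saddle point has 2.40 Å for C3-O5 and 2.49 Å for C3-N6 at the transition state. For the forming bond, the forecast of 2.05 Å for C3-O5 came out 0.35 Å too short. The forecast of 2.15 Å for C3-N6 came out 0.34 Å too short.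

How far has each bond come? In shares of bond order, C3-O5 has made 22% of its change in bond order, and C3-N6 has made 80% of its change in bond order. At the transition state, C3-O5 is less advanced than C3-N6.

How high is the climb? The calculation gives a 47.5 kcal/mol barrier above the reactant. On this height, the blind forecast of 42.0 kcal/mol for the barrier came out 5.5 kcal/mol too low. What does the product side cost? The two sides differ by a reaction energy of 21.3 kcal/mol. The way back has a reverse barrier of 26.1 kcal/mol above the product.

Answer: a barrier of 47.5 kcal/mol above the reactant at B3LYP-D3/TZVP; C3-N6 further along than C3-O5 at the transition state.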